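Let us start with the molecule on the board, `COc1ccc([C:3]2=[CH:7][CH2:6][O:8][C:5](=O)[CH2:2]2)cc1`. Its ring has six atoms. C3 carries the methoxyphenyl group, with the methoxy group para to C3 on the aryl ring, and C3 has a double bond to C7. Next to C3 sits the methylene C2, which is joined to the carbonyl carbon C5. C5 holds the ring oxygen O8, and O8 is joined to the methylene C6, which is bonded to C7.

On the right of the arrow we write the diene `[CH2:6]=[CH:7][C:3](=[CH2:2])c1ccc(OC)cc1` and carbon dioxide, `O=[C:5]=[O:8]`. Two bonds break, C2-C5 and C6-O8. C2-C3 rises to a double bond, C7-C6 rises to a double bond, C3-C7 drops to a single bond, and O8-C5 rises to a double bond.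

The step drawn here, read from left to right, is a retro-hetero-Diels-Alder loss of carbon dioxide from a 3,6-dihydro-2-pyranone to a diene.

How high is the barrier to this step? And what number do we quote for it, once we change the kind of energy or the method?

The level is ωB97M-V/def2-TZVP//B3LYP-D3(BJ)/def2-SVP in the gas phase and the energies are given in electronic energy, unless something else is named; a barrier is counted from the reactant at its lowest located minimum.

We begin with the bare electronic energy. The step faces a 41.0 kcal/mol barrier in electronic energy above the reactant at its lowest located minimum at ωB97M-V/def2-TZVP//B3LYP-D3(BJ)/def2-SVP in the gas phase. With zero-point energy included, we arrive at a 38.8 kcal/mol barrier in electronic energy with zero-point energy above the reactant at its lowest located minimum at ωB97M-V/def2-TZVP//B3LYP-D3(BJ)/def2-SVP in the gas phase. Enthalpy comes next, and the calculation has a 38.8 kcal/mol barrier in enthalpy above the reactant at its lowest located minimum at ωB97M-V/def2-TZVP//B3LYP-D3(BJ)/def2-SVP in the gas phase. Turning to free energy, we write down a 39.4 kcal/mol barrier in free energy (harmonic, 1 atm) above the reactant at its lowest located minimum at ωB97M-V/def2-TZVP//B3LYP-D3(BJ)/def2-SVP in the gas phase. With the low modes treated after Grimme, the same saddle point has a 39.2 kcal/mol barrier in free energy (low modes after Grimme, 1 atm) above the reactant at its lowest located minimum at ωB97M-V/def2-TZVP//B3LYP-D3(BJ)/def2-SVP in the gas phase.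

That leaves the standard state. The standard state of a free energy for a dissolved species is the fixed reference concentration at which that species is counted. On that footing the step has a 39.4 kcal/mol barrier in free energy (harmonic, 1 M) above the reactant at its lowest located minimum at ωB97M-V/def2-TZVP//B3LYP-D3(BJ)/def2-SVP in the gas phase, and with the Grimme treatment it has a 39.2 kcal/mol barrier in free energy (low modes after Grimme, 1 M) above the reactant at its lowest located minimum at ωB97M-V/def2-TZVP//B3LYP-D3(BJ)/def2-SVP in the gas phase.

Now we hold the geometries still and change the method. The barrier in electronic energy above the reactant at its lowest located minimum in the gas phase, always with the saddle point and the minima on both sides as optimised at B3LYP-D3(BJ)/def2-SVP, comes to 35.4 kcal/mol at B3LYP-D3(BJ)/def2-SVP, 33.9 kcal/mol at B3LYP-D3(BJ)/6-31G(d), 38.0 kcal/mol at PBE0-D3(BJ)/def2-TZVP, 40.0 kcal/mol at ωB97X-D/def2-TZVP and 41.0 kcal/mol at ωB97M-V/def2-TZVP. Against the geometry's own level, we can write each change as a shift. For the first of them, in electronic energy in the gas phase, the change from B3LYP-D3(BJ)/def2-SVP to B3LYP-D3(BJ)/6-31G(d)//B3LYP-D3(BJ)/def2-SVP lowers the barrier, counted from the reactant at its lowest located minimum, by 1.5 kcal/mol. Next on the board, in electronic energy in the gas phase, the change from B3LYP-D3(BJ)/def2-SVP to PBE0-D3(BJ)/def2-TZVP//B3LYP-D3(BJ)/def2-SVP raises the barrier, counted from the reactant at its lowest located minimum, by 2.6 kcal/mol. And for our last entry, in electronic energy in the gas phase, the change from B3LYP-D3(BJ)/def2-SVP to ωB97X-D/def2-TZVP//B3LYP-D3(BJ)/def2-SVP raises the barrier, counted from the reactant at its lowest located minimum, by 4.7 kcal/mol.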